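Exam question: for the step `FC(F)[CH2:8][OH:6].N#Cc1ccc([C:9](C(F)(F)F)=[O:7])cc1>>FC(F)[CH:8]=[O:6].N#Cc1ccc([C@H:9](C(F)(F)F)[OH:7])cc1`, how high is the barrier at each level of theory used, and how far do the levels differ for this one saddle point?

Two bonds form, H8-C9 and H6-O7, and two break, H8-C8 and O6-H6. Both hydrogens start on the alcohol, H8 on C8 and H6 on O6, and both end on the ketone, the former H8 on C9 and the former H6 on O7. C8 carries the difluoromethyl group. C9 carries the trifluoromethyl group and the benzene ring with its cyano group in the para position. In the product pair, C8-O6 rises to a double bond and C9-O7 drops to a single bond. The step drawn here, read from left to right, is an uncatalysed transfer of two hydrogens from an alcohol to a carbonyl group.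

The saddle point and the minima on both sides were optimised at B3LYP-D3(BJ)/def2-SVP, and each further level is a single point on those structures. How high is the barrier at the geometry's own level? What does B3LYP/def2-SVP give, and what does B3LYP-D3(BJ)/6-31G(d) give? How large is each shift against the geometry's own level?

Unless the sentence names something else, read every energy as electronic energy at B3LYP-D3(BJ)/def2-SVP in the gas phase and every barrier as measured from the separated molecules. The calculation gives a barrier of 21.6 kcal/mol in electronic energy above the separated molecules at B3LYP-D3(BJ)/def2-SVP in the gas phase. The first single point yields a barrier of 28.2 kcal/mol in electronic energy above the separated molecules at B3LYP/def2-SVP//B3LYP-D3(BJ)/def2-SVP in the gas phase. The second single point yields a barrier of 25.3 kcal/mol in electronic energy above the separated molecules at B3LYP-D3(BJ)/6-31G(d)//B3LYP-D3(BJ)/def2-SVP in the gas phase.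

Now the two sides of the step, the alcohol and the ketone against the aldehyde and the new alcohol. For these the geometry's own level yields a reaction energy that comes to 5.2 kcal/mol in electronic energy between the separate, relaxed molecules of the two sides at B3LYP-D3(BJ)/def2-SVP in the gas phase. The first single point brings a reaction energy that comes to 5.6 kcal/mol in electronic energy between the separate, relaxed molecules of the two sides at B3LYP/def2-SVP//B3LYP-D3(BJ)/def2-SVP in the gas phase. The second single point brings a reaction energy that comes to 6.4 kcal/mol in electronic energy between the separate, relaxed molecules of the two sides at B3LYP-D3(BJ)/6-31G(d)//B3LYP-D3(BJ)/def2-SVP in the gas phase.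

The shifts of the barrier remain, in the same order of levels. The dispersion term comes first. At B3LYP-D3(BJ)/def2-SVP, in electronic energy, the D3(BJ) dispersion term lowers the barrier, counted from the separated molecules, by 6.6 kcal/mol. The change of basis set comes next. In electronic energy in the gas phase, the change from B3LYP-D3(BJ)/def2-SVP to B3LYP-D3(BJ)/6-31G(d)//B3LYP-D3(BJ)/def2-SVP raises the barrier, counted from the separated molecules, by 3.7 kcal/mol.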